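Start with `CC(C)/[CH:3]=[S+:1]/[O-:2]`: an isopropyl group sits on C3, C3 is doubly bonded to S1, and S1 carries O2. In `C/[CH:8]=[CH:6]/C=O`, a methyl group sits on C8 and an aldehyde group sits on C6, with a double bond between those two carbons. The whole step as drawn is `CC(C)/[CH:3]=[S+:1]/[O-:2].C/[CH:8]=[CH:6]/C=O>>CC(C)[C@@H:3]1[S:1][O:2][C@@H:6](C=O)[C@@H:8]1C`. As drawn, from left to right, this step is a 1,3-dipolar cycloaddition of a sulfine (a thiocarbonyl oxide) to an alkene.

Two bonds form, C3-C8 and O2-C6. C3-S1 drops to a single bond, and so does C8-C6. The product is a five-membered ring made of C3, S1, O2, C6 and C8. At the transition state the reacting atoms form a ring of five atoms, in an exo arrangement, with the aldehyde's carbonyl group s-cis to the C8-C6 double bond.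

From the structures alone, what should the climb look like? The forecaster reasoned that the aldehyde would lower the alkene's empty orbital and would suit a sulfur dipole with a high-lying filled orbital. It thought the isopropyl group and the methyl group would add some cost, since C3 and C8 bond to each other. The forecaster judged the sulfine to be a soft, somewhat sluggish dipole. It expected oxygen's bond to C6 to run against the electronically most natural direction.

The forecaster reasoned that two sigma bonds replacing two pi bonds would pay strongly, but it thought the lost carbon-sulfur pi bond was weak. It expected a weak sulfur-oxygen single bond in the product ring, so it expected a clearly exothermic step that would stay short of extreme.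

Now the convention for these notes: the level is ωB97M-V/def2-TZVP//B3LYP-D3(BJ)/def2-SVP in the gas phase and the energies are given in electronic energy, unless something else is named; a barrier is counted from the separated molecules. How high is the climb? The calculation puts the saddle point at a barrier in electronic energy above the separated molecules at ωB97M-V/def2-TZVP//B3LYP-D3(BJ)/def2-SVP in the gas phase that comes to 19.5 kcal/mol. For the barrier, the blind forecast of 21.0 kcal/mol for the barrier in electronic energy above the separated molecules at ωB97M-V/def2-TZVP//B3LYP-D3(BJ)/def2-SVP in the gas phase came out 1.5 kcal/mol too high, which counts as a hit.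

What do other levels say about the same saddle point? The barrier in electronic energy above the separated molecules in the gas phase, always with the saddle point and the minima on both sides as optimised at B3LYP-D3(BJ)/def2-SVP, comes to 7.0 kcal/mol at B3LYP-D3(BJ)/def2-SVP, 8.2 kcal/mol at B3LYP-D3(BJ)/6-31G(d), 19.1 kcal/mol at M06-2X/def2-TZVP, 21.9 kcal/mol at ωB97X-D/def2-TZVP and 19.5 kcal/mol at ωB97M-V/def2-TZVP.

The geometry's own level is the reference for the next three shifts. Going from B3LYP-D3(BJ)/def2-SVP to B3LYP-D3(BJ)/6-31G(d)//B3LYP-D3(BJ)/def2-SVP, in electronic energy in the gas phase, raises the barrier, counted from the separated molecules, by 1.1 kcal/mol. Next, going from B3LYP-D3(BJ)/def2-SVP to M06-2X/def2-TZVP//B3LYP-D3(BJ)/def2-SVP, in electronic energy in the gas phase, raises the barrier, counted from the separated molecules, by 12.1 kcal/mol. The third one: going from B3LYP-D3(BJ)/def2-SVP to ωB97X-D/def2-TZVP//B3LYP-D3(BJ)/def2-SVP, in electronic energy in the gas phase, raises the barrier, counted from the separated molecules, by 14.9 kcal/mol.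

Two continuum models and two solvents come at the end of the list. Going from the gas phase to a conductor-like polarizable continuum model of acetonitrile at B3LYP-D3(BJ)/def2-SVP, in electronic energy, raises the barrier, counted from the separated molecules, by 3.7 kcal/mol, and going from the gas phase to the SMD (solvation model based on density) continuum model of acetonitrile at B3LYP-D3(BJ)/def2-SVP, in electronic energy, raises the barrier, counted from the separated molecules, by 3.4 kcal/mol. With the other solvent, going from the gas phase to a conductor-like polarizable continuum model of toluene at B3LYP-D3(BJ)/def2-SVP, in electronic energy, raises the barrier, counted from the separated molecules, by 1.9 kcal/mol, and going from the gas phase to the SMD (solvation model based on density) continuum model of toluene at B3LYP-D3(BJ)/def2-SVP, in electronic energy, raises the barrier, counted from the separated molecules, by 2.5 kcal/mol.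

So where does the step lead? The path ends at a reaction energy in electronic energy between the minima at the two ends of the path at ωB97M-V/def2-TZVP//B3LYP-D3(BJ)/def2-SVP in the gas phase that comes to -23.8 kcal/mol. Next comes a reaction energy in electronic energy between the minima at the two ends of the path at B3LYP-D3(BJ)/def2-SVP in the gas phase that comes to -27.8 kcal/mol. The calculation also gives a reaction energy in electronic energy between the separate, relaxed molecules of the two sides at ωB97M-V/def2-TZVP//B3LYP-D3(BJ)/def2-SVP in the gas phase that comes to -30.9 kcal/mol. The blind forecast of -27.0 kcal/mol for the reaction energy in electronic energy between the separate, relaxed molecules of the two sides at ωB97M-V/def2-TZVP//B3LYP-D3(BJ)/def2-SVP in the gas phase came out 3.9 kcal/mol too high.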